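Two bonds have to be made and one has to be broken in `C[C:8]#[CH:4].FC(F)(F)c1ccc([S:5][OH:7])cc1>>C[C:8](=[CH2:4])[S@:5](c1ccc(C(F)(F)F)cc1)=[O:7]`: C4-H7 forms, C8-S5 forms and O7-H7 breaks. The step drawn here, read from left to right, is a syn addition of a sulfenic acid to an alkyne over five centres, giving the vinyl sulfoxide.

Let us read the left side slowly. In the sulfenic acid, S5 carries the aryl ring with its trifluoromethyl group and also carries O7, and O7 carries H7. In the alkyne, C8 is the carbon with the methyl group and C4 is the terminal carbon with its own hydrogen. Now the right side. S5 is bonded to C8, to O7 and to the ring, C4 holds two hydrogens, one of them the former H7, and C4-C8 and S5-O7 are now drawn as double bonds. H7 has to cross from O7 to C4, and S5 has to reach C8.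

We have one set of structures on the board. The saddle point and the minima on both sides are optimised at B3LYP-D3(BJ)/def2-SVP, and every other level here is a single point on those geometries. How high is this saddle point above the two separated molecules? What does the dispersion term do to that number? And how far does the number differ from level to level on these structures? We fix our terms now: the setting, unless another is named: electronic energy, B3LYP-D3(BJ)/def2-SVP, the gas phase; a barrier is measured from the separated molecules.

We take the shifts ahead of the barriers, starting with the dispersion term: at B3LYP-D3(BJ)/def2-SVP, in electronic energy, the D3(BJ) dispersion term lowers the barrier, counted from the separated molecules, by 7.0 kcal/mol. Now a second functional on the same basis set: with B3LYP-D3(BJ)/def2-SVP as the reference, ωB97X-D/def2-SVP//B3LYP-D3(BJ)/def2-SVP gives a barrier, counted from the separated molecules, that is 5.2 kcal/mol higher, in electronic energy in the gas phase. Then the basis set changes as well: with B3LYP-D3(BJ)/def2-SVP as the reference, ωB97X-D/def2-TZVP//B3LYP-D3(BJ)/def2-SVP gives a barrier, counted from the separated molecules, that is 5.8 kcal/mol higher, in electronic energy in the gas phase.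

Where does that leave the barrier at each level? Taking the levels in the same order, with the saddle point and the minima on both sides kept as optimised at B3LYP-D3(BJ)/def2-SVP, the barrier in electronic energy above the separated molecules in the gas phase comes to 7.3 kcal/mol at B3LYP-D3(BJ)/def2-SVP, 14.3 kcal/mol at B3LYP/def2-SVP, 12.5 kcal/mol at ωB97X-D/def2-SVP and 13.1 kcal/mol at ωB97X-D/def2-TZVP.

Now the energy of the whole step, from the alkyne and the sulfenic acid to the vinyl sulfoxide. Our reference level comes first, with a -23.8 kcal/mol reaction energy in electronic energy between the separate, relaxed molecules of the two sides at B3LYP-D3(BJ)/def2-SVP in the gas phase. Next in the order stands a -16.3 kcal/mol reaction energy in electronic energy between the separate, relaxed molecules of the two sides at B3LYP/def2-SVP//B3LYP-D3(BJ)/def2-SVP in the gas phase. Then comes a -22.9 kcal/mol reaction energy in electronic energy between the separate, relaxed molecules of the two sides at ωB97X-D/def2-SVP//B3LYP-D3(BJ)/def2-SVP in the gas phase. We close the row with a -29.8 kcal/mol reaction energy in electronic energy between the separate, relaxed molecules of the two sides at ωB97X-D/def2-TZVP//B3LYP-D3(BJ)/def2-SVP in the gas phase.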